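The forecaster's first thought on seeing `[N-:7]=[N+:8]=[O:3].C/[CH:2]=[CH:5]\CC#N>>C[C@H:2]1[O:3][N:8]=[N:7][C@H:5]1CC#N` was that the three-atom molecule on the left would be a weak dipole. The step drawn here, read from left to right, is a 1,3-dipolar cycloaddition of nitrous oxide to an alkene. Here partner A is `[N-:7]=[N+:8]=[O:3]`, which bears O3, N7 and N8, and partner B is `C/[CH:2]=[CH:5]\CC#N`, which bears C2 and C5. In the drawn product, O3-C2 and N7-C5 are new bonds, and they close a five-membered ring of C2, O3, N8, N7 and C5. C2 carries the methyl group and C5 carries the cyanomethyl group.

How high should the barrier be? The forecaster reasoned that the frontier orbitals of nitrous oxide would sit far from those of a simple alkene. The methyl group should be a weak donor and the cyanomethyl group should be a weak acceptor. Neither group should change the orbital picture much. The forecaster concluded that the barrier would be high for a cycloaddition.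

How long should the two forming bonds be at the transition state? The forecaster reasoned, probably mistakenly, that N7 would be the more nucleophilic end of nitrous oxide, a role that usually falls to the oxygen. The forecaster expected N7 to pair with C5, made slightly short of electrons by the cyanomethyl group. N7-C5 should then be the more advanced bond. O3-C2 should trail it and stay the longer of the two.

Where should the transition state lie between the two ends of the path? The forecaster reasoned that a high barrier and a product ring of no great stability would keep it away from both ends. The forecaster judged that the transition state would be central.

What does the climb cost? For the energies, the setting, unless another is named: electronic energy with zero-point energy, ωB97M-V/def2-TZVP//B3LYP-D3(BJ)/def2-SVP, the gas phase, with a barrier measured from the complex of the two partners. The path has a single stage, and its saddle point carries a single imaginary frequency of 443i cm-1. The calculation finds a barrier that comes to 30.8 kcal/mol in electronic energy with zero-point energy above the complex of the two partners at ωB97M-V/def2-TZVP//B3LYP-D3(BJ)/def2-SVP in the gas phase. The blind forecast of 28.0 kcal/mol for the barrier in electronic energy with zero-point energy above the complex of the two partners at ωB97M-V/def2-TZVP//B3LYP-D3(BJ)/def2-SVP in the gas phase came out 2.8 kcal/mol too low. The step as a whole carries a -7.9 kcal/mol reaction energy in electronic energy with zero-point energy between the minima at the two ends of the path at ωB97M-V/def2-TZVP//B3LYP-D3(BJ)/def2-SVP in the gas phase.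

What are the distances at the saddle point? The optimised structure has O3-C2 measuring 2.10 Å at the transition state. The forecast of 2.30 Å for O3-C2 came out 0.20 Å too long. The other forming bond shows N7-C5 measuring 2.02 Å. The forecast of 2.05 Å for N7-C5 came out 0.03 Å too long, which counts as a hit. The path closes with O3-C2 measuring 1.45 Å at the product end of the path and N7-C5 measuring 1.48 Å.

Which frontier orbitals face each other across the smaller gap? The gap from the HOMO of partner B to the LUMO of partner A at B3LYP-D3(BJ)/def2-SVP, 6.9 eV, is smaller than the gap from the HOMO of partner A to the LUMO of partner B at B3LYP-D3(BJ)/def2-SVP, 9.2 eV. The levels of the first pair are the HOMO of partner B at -7.4 eV at B3LYP-D3(BJ)/def2-SVP and the LUMO of partner A at -0.5 eV at B3LYP-D3(BJ)/def2-SVP. The levels of the other pair are the HOMO of partner A at -9.4 eV at B3LYP-D3(BJ)/def2-SVP and the LUMO of partner B at -0.2 eV at B3LYP-D3(BJ)/def2-SVP.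

By bond order is meant the Wiberg bond order in the IAO basis, by charge the IAO charge, at B3LYP-D3(BJ)/def2-SVP. Which way does charge pass between the two molecules? Partner B has given up 0.17 e of charge at the transition state, and partner A has taken up 0.17 e of charge at the transition state.

The last question is the position of the saddle point on the path. The computed structure has a bond order of 0.32 for O3-C2 at the transition state and a bond order of 0.43 for N7-C5. Within the old framework stand a bond order of 1.40 for O3-N8, a bond order of 1.46 for C2-C5 and a bond order of 2.09 for N7-N8. O3-C2 has covered 35% of the way to its product bond order, and N7-C5 has covered 44% of the way to its product bond order. The two forming bonds have made 40% of their change in bond order on average. The blind forecast that the transition state would be central does not hold: the transition state is early.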